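`c1cc([C:7]#[C:5][CH2:2][O:8][CH:6]=[CH2:9])co1`

Let us start at the board with the bonds. C9-C7 forms, and O8-C2 breaks. Those are the two events that the drawn structures demand when `c1cc([C:7]#[C:5][CH2:2][O:8][CH:6]=[CH2:9])co1` turns into `c1cc([C:7]([CH2:9][CH:6]=[O:8])=[C:5]=[CH2:2])co1`.

Now we follow the atoms round. C9 is the terminal methylene of the vinyl ether, joined to C6, which carries O8. O8 is bound to the methylene C2, C2 to the alkyne carbon C5, and C5 to C7, the alkyne carbon that bears the furan ring. So the chain runs C9, C6, O8, C2, C5, C7, and the new bond joins its two ends. At the saddle point the reacting atoms form a ring of six atoms.

The remaining four bonds of that chain change their order. C6-O8 rises to a double bond, which gives the aldehyde. C9-C6 drops to a single bond. C2-C5 rises to a double bond. The triple bond C5-C7 becomes a double bond, and with that C7, C5 and C2 make up the allene of the product. The furan ring has five atoms and is drawn the same on both sides.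

The saddle point and the minima on both sides are optimised at B3LYP-D3(BJ)/def2-SVP, and every other level we look at is a single point on those geometries. We need a convention here: energies are given in electronic energy at B3LYP-D3(BJ)/def2-SVP in the gas phase, unless something else is named, and a barrier is counted from the reactant at its lowest located minimum.

How high is the climb to the saddle point, and what does the step give back? For the climb, the geometry's own level yields a 29.4 kcal/mol barrier in electronic energy above the reactant at its lowest located minimum at B3LYP-D3(BJ)/def2-SVP in the gas phase. For the step as a whole we get a -22.1 kcal/mol reaction energy in electronic energy between the separate, relaxed molecules of the two sides at B3LYP-D3(BJ)/def2-SVP in the gas phase.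

How does the number look at the other levels? We keep the basis set and take the level whose name lacks the dispersion term. There we find a 33.1 kcal/mol barrier in electronic energy above the reactant at its lowest located minimum at B3LYP/def2-SVP//B3LYP-D3(BJ)/def2-SVP in the gas phase, with a -18.9 kcal/mol reaction energy in electronic energy between the separate, relaxed molecules of the two sides at B3LYP/def2-SVP//B3LYP-D3(BJ)/def2-SVP in the gas phase. Against the geometry's own level, going from B3LYP-D3(BJ)/def2-SVP to B3LYP/def2-SVP//B3LYP-D3(BJ)/def2-SVP, in electronic energy in the gas phase, raises the barrier, counted from the reactant at its lowest located minimum, by 3.7 kcal/mol.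

Next we return to the name with the dispersion term and change the basis set. The single points come out as a 26.6 kcal/mol barrier in electronic energy above the reactant at its lowest located minimum at B3LYP-D3(BJ)/6-31G(d)//B3LYP-D3(BJ)/def2-SVP in the gas phase, beside a -23.7 kcal/mol reaction energy in electronic energy between the separate, relaxed molecules of the two sides at B3LYP-D3(BJ)/6-31G(d)//B3LYP-D3(BJ)/def2-SVP in the gas phase. In this case going from B3LYP-D3(BJ)/def2-SVP to B3LYP-D3(BJ)/6-31G(d)//B3LYP-D3(BJ)/def2-SVP, in electronic energy in the gas phase, lowers the barrier, counted from the reactant at its lowest located minimum, by 2.8 kcal/mol.

What remains is the level that differs in both parts of its name. Its result is a 30.3 kcal/mol barrier in electronic energy above the reactant at its lowest located minimum at B3LYP/6-31G(d)//B3LYP-D3(BJ)/def2-SVP in the gas phase, and for the whole step a -20.5 kcal/mol reaction energy in electronic energy between the separate, relaxed molecules of the two sides at B3LYP/6-31G(d)//B3LYP-D3(BJ)/def2-SVP in the gas phase. As for the shift, going from B3LYP-D3(BJ)/def2-SVP to B3LYP/6-31G(d)//B3LYP-D3(BJ)/def2-SVP, in electronic energy in the gas phase, moves the barrier, counted from the reactant at its lowest located minimum, by 0.9 kcal/mol, which counts as about the same.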